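One drawing, and the first question is what a reader can know from it alone: `C[SiH:7](C)[O:6]/[C:2](C(F)(F)F)=[CH:5]\[C:9](c1ccccn1)=[O:1]>>C[SiH:7](C)[O:1]/[C:9](c1ccccn1)=[CH:5]\[C:2](C(F)(F)F)=[O:6]`. The forecaster pictured silicon passing from O6 to O1 while bound to both oxygens at once. As drawn, from left to right, this step is a 1,5-shift of a silyl group between the two oxygens of a silyl enol ether of a 1,3-dicarbonyl compound. What does the drawing itself settle? O1-Si7 forms and O6-Si7 breaks. On the left the silyloxy group sits on C2, which bears the trifluoromethyl group, and the carbonyl at C9 bears the pyridine ring. On the right these roles are exchanged.

What should it cost silicon to hold both oxygens? The forecaster reasoned that silicon should tolerate five bonds well, but mistakenly placed the two oxygens at the apical sites, although so small a chelate ring can span only neighbouring sites, not opposite ones. It expected the small dimethylsilyl group to add little resistance. The forecaster reasoned that the drawn alkene geometry would already keep O1 and O6 on one side, so the chain would need only bending.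

What should the substituents do? The forecaster reasoned that a carbonyl beside the trifluoromethyl group would be unwelcome, and that the silyl enol ether next to the pyridine ring would gain some conjugation. The forecaster judged that the two sides should lie close in enthalpy, with the reactant slightly favoured. Its estimate of the barrier would rest on that near balance and on the ease of five-coordinate silicon. The forecaster concluded that the transition state should be central. It reasoned that both silicon-oxygen bonds would stretch by a like share beyond a normal bond, and it guessed O1-Si7 a little longer than O6-Si7.

Each of these claims needs a number. Is there a saddle point between the two sides at all? The optimised structure has a single imaginary frequency of 136i cm-1. Which motion does that mode carry? Of the stretching of the two forming and breaking bonds in the imaginary mode, O1-Si7 makes up 52%, and of the stretching of the two forming and breaking bonds in the imaginary mode, O6-Si7 makes up 48%.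

Now the distances, taking the bond that has to break. The calculation starts it with O6-Si7 at 1.72 Å at the reactant end of the path. The saddle point then has O6-Si7 at 1.92 Å at the transition state. The forecast of 1.93 Å for O6-Si7 came out 0.01 Å too long, which counts as a hit.

The bond that has to form comes next. The path closes with O1-Si7 at 1.72 Å at the product end of the path, and the saddle point has O1-Si7 at 1.96 Å at the transition state. The forecast of 1.98 Å for O1-Si7 came out 0.02 Å too long, which counts as a hit. O1-Si7 at the transition state, 1.96 Å, is longer than O6-Si7, 1.92 Å.

What does the passage cost? A height needs its terms fixed: barriers are counted from the reactant at its lowest located minimum; unless something else is named they are given in enthalpy, in the gas phase, at ωB97M-V/def2-TZVP//B3LYP-D3(BJ)/def2-SVP. What separates the two ends? In the calculation it is a reaction energy in enthalpy between the separate, relaxed molecules of the two sides at ωB97M-V/def2-TZVP//B3LYP-D3(BJ)/def2-SVP in the gas phase that comes to 1.8 kcal/mol. And the climb between them? The computed step has a 9.0 kcal/mol barrier in enthalpy above the reactant at its lowest located minimum at ωB97M-V/def2-TZVP//B3LYP-D3(BJ)/def2-SVP in the gas phase. The blind forecast of 20.0 kcal/mol for the barrier in enthalpy above the reactant at its lowest located minimum at ωB97M-V/def2-TZVP//B3LYP-D3(BJ)/def2-SVP in the gas phase came out 11.0 kcal/mol too high.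

Distances leave open how far each bond has travelled, and that question needs its own definitions: charges are IAO charges and bond orders are Wiberg bond orders in the IAO basis, at B3LYP-D3(BJ)/def2-SVP. At the saddle point the calculation has a bond order of 0.43 for O1-Si7 at the transition state and a bond order of 0.45 for O6-Si7. What of the frame between the oxygens? On the side of O1 it has a bond order of 1.42 for O1-C9 and a bond order of 1.28 for C9-C5. On the side of O6 it has a bond order of 1.42 for C5-C2 and a bond order of 1.38 for C2-O6.

Does charge shift on the way, atom by atom? The oxygen that silicon leaves has a charge of -0.53 e on O6 at the reactant end of the path and then a charge of -0.46 e on O6 at the transition state. The oxygen that silicon approaches has a charge of -0.44 e on O1 at the reactant end of the path and then a charge of -0.45 e on O1 at the transition state. Silicon itself has a charge of 1.16 e on Si7 at the reactant end of the path and then a charge of 1.13 e on Si7 at the transition state.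

One question remains: where on the path does the saddle point stand? O1-Si7 has made 61% of its change in bond order, and O6-Si7 has made 37% of its change in bond order. On average the two forming and breaking bonds stand at 49% of their change in bond order, with a synchronicity of 0.75 at the transition state. The blind forecast that the transition state would be central holds: this is a central transition state.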